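On seeing the two structures, the forecaster thought of a cycloaddition that closes a new six-membered ring. The drawn molecules are these: partner A is `[CH2:5]=[C:2]1CC[C:8]1=[CH2:9]`, which bears C2, C5, C8 and C9, and partner B is `[CH2:6]=[CH:1]C=O`, which bears C1 and C6. In partner A a four-membered ring carries two methylene groups outside the ring, on neighbouring ring carbons. Partner B is a short chain with an aldehyde group on C1 and a free methylene end at C6. The bonds C5-C6 and C9-C1 form. C5-C2, C8-C9 and C6-C1 each drop to a single bond, and C2-C8 rises to a double bond that the four-membered ring shares with the ring being made.

The forecaster reasoned that the small ring keeps the two methylene groups of partner A turned toward the same side, and it reasoned that this should make partner A quick to react. The aldehyde group was thought to activate partner B. The forecaster argued that partner A has two equal ends, so that any unevenness between the two new bonds would have to come from the aldehyde group alone. It reasoned that the free methylene end C6 would bond more readily, and that the bond to the aldehyde-bearing C1 should stay longer at the saddle point. Both new bonds were expected to be long still, in a transition state that would come early. For the barrier, the forecaster assumed a penalty for bringing two free molecules into one, and it expected that this would come on top of the electronic climb.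

Now to the optimised saddle point, where the reacting atoms form a ring of six atoms in the exo arrangement, with the aldehyde carbonyl group s-cis to the C6-C1 double bond. The geometry has C5-C6 at 2.00 Å at the transition state. On this distance, the forecast of 2.15 Å for C5-C6 came out 0.15 Å too long, which counts as a hit. The other new bond appears with C9-C1 at 2.60 Å. The forecast of 2.45 Å for C9-C1 came out 0.15 Å too short, which counts as a hit.

How far has the bonding come at that point? A word on the bookkeeping: the charges are IAO charges and the bond orders are of Wiberg's kind, in the IAO basis, at B3LYP-D3(BJ)/def2-SVP. By this measure, C5-C6 has covered 50% of the way to its product bond order at the transition state, and C9-C1 has covered 24% of the way to its product bond order. Over the pair, the two forming bonds have made 37% of their change in bond order on average. As to where the saddle point lies on the way, the blind forecast that the transition state would be early holds: the saddle point is early.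

That leaves the height of the climb. For the energies, the level is PBE0-D3(BJ)/def2-SVP//B3LYP-D3(BJ)/def2-SVP in the gas phase and the energies are given in free energy (low modes after Grimme, 1 atm), unless something else is named; a barrier is counted from the separated molecules. Splitting the electronic part into its contributions, the 16.0 kcal/mol of electronic energy to distort partner A, the 12.7 kcal/mol of electronic energy to distort partner B and the electronic interaction energy of -18.8 kcal/mol between them add up to the barrier of 9.9 kcal/mol in electronic energy above the separated molecules at B3LYP-D3(BJ)/def2-SVP in the gas phase. What the calculation returns for the full quantity is a barrier in free energy (low modes after Grimme, 1 atm) above the separated molecules at PBE0-D3(BJ)/def2-SVP//B3LYP-D3(BJ)/def2-SVP in the gas phase that comes to 22.2 kcal/mol. Against this value, the blind forecast of 26.0 kcal/mol for the barrier in free energy (low modes after Grimme, 1 atm) above the separated molecules at PBE0-D3(BJ)/def2-SVP//B3LYP-D3(BJ)/def2-SVP in the gas phase came out 3.8 kcal/mol too high. With the geometries unchanged, a better level, ωB97M-V/def2-TZVP, gives this step an electronic barrier of 17.7 kcal/mol.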